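Swap one halogen for another on a carbon that takes a new bond, touch nothing else, and what happens to the barrier? The bromo member joins `C=C/C=C/Br` to `C=C(Br)C(=O)OC`. The fluoro member joins the same diene to `C=C(F)C(=O)OC`. With labels on, the bromo reaction runs `Br/[CH:7]=[CH:2]/[CH:3]=[CH2:9].COC(=O)[C:4](Br)=[CH2:6]>>COC(=O)[C@@:4]1(Br)[C@H:7](Br)[CH:2]=[CH:3][CH2:9][CH2:6]1`, and the fluoro reaction differs from it at a single position.

Each of the two partners carries an ester group and a halogen on C4, and C4 is doubly bonded to the methylene end C6. The diene has four carbons in a row, C7, C2, C3 and C9, with a bromine on C7. C9-C6 forms, C7-C4 forms, and a six-membered ring closes. C3-C2 rises to a double bond. C9-C3, C2-C7 and C6-C4 each drop to a single bond. The halogen that changes sits right on C4, one end of the new bond C7-C4, and next door to C6, one end of the new bond C9-C6.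

Three questions, then. How high is the barrier with each halogen? Does C7-C4, at the changed carbon, look different between the two transition states? And does C9-C6, one atom along, look different too?

Barriers are counted from the separated molecules; unless something else is named they are given in electronic energy, in the gas phase, at ωB97M-V/def2-TZVP//B3LYP-D3(BJ)/def2-SVP. In the calculation, from the fluoro member to the bromo member the barrier in electronic energy above the separated molecules at ωB97M-V/def2-TZVP//B3LYP-D3(BJ)/def2-SVP in the gas phase goes down by 2.4 kcal/mol, from 18.2 kcal/mol to 15.8 kcal/mol. Alongside that, the barrier in electronic energy above the separated molecules at B3LYP-D3(BJ)/def2-SVP in the gas phase for the fluoro member, 10.7 kcal/mol, is higher than that for the bromo member, 7.9 kcal/mol.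

Now to the transition states. By bond order is meant the Wiberg bond order in the IAO basis, by charge the IAO charge, at B3LYP-D3(BJ)/def2-SVP. Start at the changed carbon, with the bond that C4 itself is making. C7-C4 at the transition state of the bromo member, 2.65 Å, is longer than that bond at the transition state of the fluoro member, 2.52 Å. One atom along, the same question goes to C9-C6. C9-C6 at the transition state of the bromo member, 2.00 Å, is shorter than that bond at the transition state of the fluoro member, 2.06 Å. Which new bond has come further within each member? C9-C6 is further along than C7-C4 at the transition state of the bromo member, and at the transition state of the fluoro member, C9-C6 is further along than C7-C4. Where do the two stand on the path? The transition state is early in both members.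

Next come the charges on the two carbons of the old double bond. The charge on C4 at the transition state of the bromo member, -0.14 e, is more negative than that at the transition state of the fluoro member, 0.23 e. Beside it, the charge on C6 at the transition state of the bromo member, -0.24 e, is more positive than that at the transition state of the fluoro member, -0.28 e. At the two ends of the diene, the two members are about the same in the charge on C9 and the charge on C7, all at the transition state.

Where does the step end? The reaction energy in electronic energy between the separate, relaxed molecules of the two sides at ωB97M-V/def2-TZVP//B3LYP-D3(BJ)/def2-SVP in the gas phase for the fluoro member, -48.4 kcal/mol, and that for the bromo member, -49.3 kcal/mol, are about the same.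

How does the barrier go with the length of C7-C4 at the transition state?

In this pair the lower barrier in electronic energy above the separated molecules at ωB97M-V/def2-TZVP//B3LYP-D3(BJ)/def2-SVP in the gas phase goes with the longer C7-C4 distance at the transition state.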